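`CC(=O)[N-:2]/[N+:7](C)=[N:6]/C.c1ccc([C:3]#[CH:4])nc1>>CC(=O)[N:2]1[N:7](C)[N:6](C)[CH:4]=[C:3]1c1ccccn1`

`CC(=O)[N-:2]/[N+:7](C)=[N:6]/C.c1cncc([C:3]#[CH:4])c1>>CC(=O)[N:2]1[N:7](C)[N:6](C)[CH:4]=[C:3]1c1cccnc1`

Taken from left to right as drawn, the one reaction is a 1,3-dipolar cycloaddition of an azimine to an alkyne and so is the other.

Both the 2-pyridyl member and the 3-pyridyl member start from the same azimine on the left-hand side, `CC(=O)[N-:2]/[N+:7](C)=[N:6]/C`: a chain of three nitrogens with an acetyl group on N2 and a methyl group on each of N7 and N6. As drawn, N7 carries the formal plus charge and N2 the formal minus charge. Its partner on that side is a terminal alkyne, with hydrogen on C4 and a pyridine ring on C3: `c1ccc([C:3]#[CH:4])nc1` in the 2-pyridyl member and `c1cncc([C:3]#[CH:4])c1` in the 3-pyridyl member.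

The right-hand side is a single molecule in each case, `CC(=O)[N:2]1[N:7](C)[N:6](C)[CH:4]=[C:3]1c1ccccn1` for the 2-pyridyl member and `CC(=O)[N:2]1[N:7](C)[N:6](C)[CH:4]=[C:3]1c1cccnc1` for the 3-pyridyl member. Each holds a new ring of five atoms: N2, N7, N6, C4 and C3. In both reactions, N6-C4 forms and N2-C3 forms. No pair of bonded atoms comes apart. The triple bond C4-C3 drops to a double bond, the double bond N6-N7 drops to a single bond, and the formal charges are gone.

The one group that changes is the pyridyl ring, and on both sides it sits directly on C3, an atom whose bonds change. What differs is the point of attachment. In the 2-pyridyl member, the ring carbon joined to C3 is bonded directly to the ring nitrogen. In the 3-pyridyl member, one ring carbon stands between that attachment carbon and the ring nitrogen.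

Lower means more negative or less positive, and a lower member is named only where the two differ by more than 1.0 kcal/mol; reactants and products keep the structures optimised at B3LYP-D3(BJ)/def2-SVP, at whichever level their energy is computed; the reaction energies compared are electronic ones, for the gas phase; for both members the reaction energy is taken between the separate, relaxed molecules of the two sides, right-hand side less left-hand side.

At B3LYP-D3(BJ)/def2-SVP the 2-pyridyl member shows a reaction energy of -69.8 kcal/mol, the 3-pyridyl member one of -66.0 kcal/mol: the 2-pyridyl member is lower in reaction energy by 3.8 kcal/mol.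

At ωB97M-V/def2-TZVP the reaction energy of the 2-pyridyl member is -67.2 kcal/mol and that of the 3-pyridyl member -64.2 kcal/mol: the 2-pyridyl member is lower in reaction energy by 3.0 kcal/mol.

The difference, the 3-pyridyl member's reaction energy less the 2-pyridyl member's, is itself a reaction energy: that of a formal exchange, the 3-pyridyl member's reaction run forwards and the 2-pyridyl member's run backwards.

As the level changes, the 2-pyridyl member's reaction energy shifts by +2.6 kcal/mol, the 3-pyridyl member's by +1.8 kcal/mol: the difference goes from +3.8 kcal/mol to +3.0 kcal/mol, a change of 0.8 kcal/mol.

Within the class (570 counted pairs from 377 reactions), this change of level shifts a reaction energy by 1.6 kcal/mol and the difference within a pair by 1.1 kcal/mol, median sizes; in eight pairs out of ten the difference changes by at most 2.0 kcal/mol; a lower member can be named at B3LYP-D3(BJ)/def2-SVP in 447 pairs: at ωB97M-V/def2-TZVP the same member is lower in 417, the other in 1, and the call is too close in 29; that count includes this pair.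

Looking ahead to the next pair of this class, estimate the difference at ωB97M-V/def2-TZVP by the one at B3LYP-D3(BJ)/def2-SVP; eight times out of ten the two lie within 2.0 kcal/mol; the lower member stays the lower in 417 of 447 pairs that can be ranked; for a single reaction energy the median shift is 1.6 kcal/mol, above the difference's 1.1 kcal/mol yet under two times that; the counts compare one setting with the other and give no verdict on either level.

In this pair the difference changes by 0.8 kcal/mol, within the rule's 2.0 kcal/mol; at B3LYP-D3(BJ)/def2-SVP as at ωB97M-V/def2-TZVP, the lower reaction energy belongs to the 2-pyridyl member.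

How often such an estimate holds was counted on some computed cases of the class; for further cases it may hold less often.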